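`CC(C)[S:3][O:7][CH2:4][C:5]#[C:6]C`

Let us start with what hangs on the reacting atoms. S3 carries an isopropyl group and is bonded to O7, O7 sits on the methylene carbon C4, and C4 is attached to the alkyne carbon C5. Its partner C6 bears a methyl group. We write the whole change on the board as `CC(C)[S:3][O:7][CH2:4][C:5]#[C:6]C>>CC(C)[S@@:3]([C:6](C)=[C:5]=[CH2:4])=[O:7]`.

The step drawn here, read from left to right, is a [2,3]-sigmatropic rearrangement of a propargylic sulfenate to an allenyl sulfoxide.

Reading across the arrow, C6-S3 forms and C4-O7 breaks. O7-S3 rises to a double bond, C5-C4 rises to a double bond, and C6-C5 drops to a double bond. At the transition state, the reacting atoms S3, O7, C4, C5 and C6 form a ring of five atoms.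

What would someone expect from these structures alone? The forecaster reasoned that trading a weak carbon-oxygen single bond for a strong sulfur-oxygen double bond would be a large gain. It expected the cost of turning an internal alkyne into an allene to be modest. The forecaster concluded that the step should run clearly downhill. The forecaster pictured a comfortable cyclic transition state in which the alkyne would bend only slightly. It reasoned that soft, polarizable sulfur should be a good nucleophile toward the alkyne terminus. It thought that an early transition state would keep the cost small. The forecaster concluded that the barrier should be low.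

Before we write any energy down: the level is ωB97M-V/def2-TZVP//B3LYP-D3(BJ)/def2-SVP in the gas phase, the energies are given in electronic energy and a barrier is counted from the minimum at the reactant end of the path, unless something else is named.

So how high is the saddle point? For this rearrangement, the calculation arrives at a barrier that comes to 24.7 kcal/mol above the minimum at the reactant end of the path, in electronic energy at ωB97M-V/def2-TZVP//B3LYP-D3(BJ)/def2-SVP in the gas phase. The blind forecast of 16.0 kcal/mol for the barrier in electronic energy above the minimum at the reactant end of the path at ωB97M-V/def2-TZVP//B3LYP-D3(BJ)/def2-SVP in the gas phase lies 8.7 kcal/mol under the calculated value.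

Now we keep the structures and change the method. Level after level on the same structures (the saddle point and the minima on both sides, from B3LYP-D3(BJ)/def2-SVP), the barrier in electronic energy above the minimum at the reactant end of the path in the gas phase reads 23.0 kcal/mol at B3LYP-D3(BJ)/def2-SVP, 21.7 kcal/mol at B3LYP-D3(BJ)/6-31G(d), 17.8 kcal/mol at B3LYP-D3(BJ)/def2-TZVP, 29.0 kcal/mol at M06-2X/6-311+G(d,p) and 24.7 kcal/mol at ωB97M-V/def2-TZVP.

Let us take the shifts one at a time. In electronic energy in the gas phase, the change from B3LYP-D3(BJ)/def2-SVP to B3LYP-D3(BJ)/6-31G(d)//B3LYP-D3(BJ)/def2-SVP lowers the barrier, counted from the minimum at the reactant end of the path, by 1.3 kcal/mol. Next, in electronic energy in the gas phase, the change from B3LYP-D3(BJ)/def2-SVP to B3LYP-D3(BJ)/def2-TZVP//B3LYP-D3(BJ)/def2-SVP lowers the barrier, counted from the minimum at the reactant end of the path, by 5.2 kcal/mol. Finally, in electronic energy in the gas phase, the change from B3LYP-D3(BJ)/def2-SVP to M06-2X/6-311+G(d,p)//B3LYP-D3(BJ)/def2-SVP raises the barrier, counted from the minimum at the reactant end of the path, by 6.0 kcal/mol.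

Where does the step lead? The step ends with a reaction energy that comes to -1.3 kcal/mol between the minima at the two ends of the path, in electronic energy at ωB97M-V/def2-TZVP//B3LYP-D3(BJ)/def2-SVP in the gas phase. The blind forecast of -19.0 kcal/mol for the reaction energy in electronic energy between the minima at the two ends of the path at ωB97M-V/def2-TZVP//B3LYP-D3(BJ)/def2-SVP in the gas phase lies 17.7 kcal/mol under the calculated value. The same step carries a reaction energy that comes to 6.8 kcal/mol between the minima at the two ends of the path, in electronic energy at B3LYP-D3(BJ)/def2-SVP in the gas phase.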